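What lay before the forecaster was the pair of drawn structures, the list of bonds that change, and the method to be used. No energy, no length and no bond order from the calculation was in view.

What do the structures say? The reactant is `[H]/[N:1]=[C:4](/C)[CH2:7][CH:3](O)[OH:5]`. C3 carries two hydroxyl groups and is joined to the methylene carbon C7. C7 is joined to C4, which holds a methyl group and a double bond to N1. The products are `[O:5]=[CH:3]O` and `[CH2:7]=[C:4](C)[NH2:1]`. To get there, N1-H5 forms, O5-H5 breaks and C3-C7 breaks. C3-O5 rises to a double bond, C7-C4 rises to a double bond, and C4-N1 drops to a single bond. The six reacting atoms N1, C4, C7, C3, O5 and H5 make up a ring at the transition state.

How high should the barrier be? The forecaster reasoned that a strong carbon-carbon single bond would have to be given up with limited compensation. It reasoned that the new carbon-oxygen double bond would be strong, but that the carbon-nitrogen double bond would be traded for a weaker carbon-carbon one. The second hydroxyl group on C3 was expected to help the developing carbonyl group, and the nitrogen was expected to take up the hydrogen readily. The forecaster concluded that the barrier should lie below that of an all-carbon relative of this fragmentation.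

What should the transition state look like? The forecaster pictured all changes in the ring as going on in a synchronous way. It expected the carbon-carbon bond to be stretched beyond its resting value while still holding, and it expected the hydrogen to sit roughly midway between oxygen and nitrogen.

Now the geometry of the saddle point. The calculation gives C3-C7 measuring 1.55 Å at the reactant end of the path and O5-H5 measuring 0.97 Å. At the top of the path it finds N1-H5 at 1.30 Å and O5-H5 at 1.21 Å and C3-C7 at 2.02 Å at the transition state.

How far has each bond changed there? For what comes next, bond orders are Wiberg bond orders in the IAO basis and charges are IAO charges, at B3LYP-D3(BJ)/def2-SVP. The calculation gives N1-H5 with a bond order of 0.41 at the transition state, O5-H5 with a bond order of 0.44 and C3-C7 with a bond order of 0.50. In terms of progress, on average the three forming and breaking bonds stand at 47% of their change in bond order. As for the course of the path, the path has a single stage.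

What does the climb cost? For the energies, the level is ωB97M-V/def2-TZVP//B3LYP-D3(BJ)/def2-SVP in the gas phase and the energies are given in electronic energy, unless something else is named; a barrier is counted from the minimum at the reactant end of the path. The calculation gives a barrier of 35.5 kcal/mol in electronic energy above the minimum at the reactant end of the path at ωB97M-V/def2-TZVP//B3LYP-D3(BJ)/def2-SVP in the gas phase. For the whole step it gives a reaction energy of -3.7 kcal/mol in electronic energy between the minima at the two ends of the path at ωB97M-V/def2-TZVP//B3LYP-D3(BJ)/def2-SVP in the gas phase.

The guesses can now be taken one at a time. On the energy, the blind forecast of 36.0 kcal/mol for the barrier in electronic energy above the minimum at the reactant end of the path at ωB97M-V/def2-TZVP//B3LYP-D3(BJ)/def2-SVP in the gas phase came out 0.5 kcal/mol too high, which counts as a hit.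

On the bond to nitrogen, the blind forecast of 1.30 Å for N1-H5 at the transition state came out exactly right, which counts as a hit.

On the carbon-carbon bond, the forecast of 2.02 Å for C3-C7 came out exactly right, which counts as a hit.

On the place of the saddle point along the path, the blind forecast that the transition state would be central holds: this is a central transition state.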